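`CC(=O)[C:2]1=[CH:9][C@H:5](c2ccccc2)[S:1](=O)(=O)[CH2:4]1`

A: Both reactions start from the same five-membered ring: S1 is joined to C4 and C5, a phenyl group stands on C5, and a double bond links C2 and C9. Both also take the same course. C5-S1 and C4-S1 break and sulfur dioxide leaves. C5-C9 and C2-C4 rise to double bonds, and C9-C2 drops to a single bond. The acetyl member is `CC(=O)[C:2]1=[CH:9][C@H:5](c2ccccc2)[S:1](=O)(=O)[CH2:4]1`, the methoxymethyl member `COCC1=C[C@H](c2ccccc2)S(=O)(=O)C1`.

B: And the one change?

A: The group on C2. That carbon holds no bond to sulfur and keeps all its neighbours. It is bonded to C4, which loses its bond to S1, and to C9, which is bonded to C5.

B: Two things are open, then. What happens to the barrier, and how far has each carbon-sulfur bond come at the transition state?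

A: The barrier comes first. Energies are given in electronic energy at ωB97M-V/def2-TZVP//B3LYP-D3(BJ)/def2-SVP in the gas phase, unless something else is named, and a barrier is counted from the reactant at its lowest located minimum. In the calculation, the barrier in electronic energy above the reactant at its lowest located minimum at ωB97M-V/def2-TZVP//B3LYP-D3(BJ)/def2-SVP in the gas phase of the methoxymethyl member lies 1.1 kcal/mol above that of the acetyl member.

B: Now the bonds. C4 stands next to the group's carbon. What does C4-S1 look like?

A: Here by bond order is meant the Wiberg bond order in the IAO basis, at B3LYP-D3(BJ)/def2-SVP. For the two members, the two members are about the same in the C4-S1 distance and the mean share of their change in bond order that the two breaking bonds have made, all at the transition state.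

B: And C5-S1, at the carbon with the phenyl group?

A: In the optimised structures, C5-S1 at the transition state of the methoxymethyl member, 2.46 Å, is shorter than that bond at the transition state of the acetyl member, 2.50 Å.

B: Within each member, which of the two bonds has come further?

A: Here at the transition state of the acetyl member, C5-S1 is further along than C4-S1, with lengths of 2.50 Å for C5-S1 and 2.08 Å for C4-S1 at the transition state of the acetyl member. Then at the transition state of the methoxymethyl member, C4-S1 is less advanced than C5-S1, with lengths of 2.46 Å for C5-S1 and 2.11 Å for C4-S1 at the transition state of the methoxymethyl member.

B: How evenly do the two bonds go?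

A: On that question, the synchronicity at the transition state of the acetyl member, 0.66, is smaller than that at the transition state of the methoxymethyl member, 0.76.

B: Where on the path does the saddle point sit?

A: The computed path gives a plain answer: the transition state is central in both members.

B: And where does the step end?

A: Between the separated products and the reactant, the reaction energy in electronic energy between the separate, relaxed molecules of the two sides at ωB97M-V/def2-TZVP//B3LYP-D3(BJ)/def2-SVP in the gas phase for the acetyl member, 16.3 kcal/mol, and that for the methoxymethyl member, 16.2 kcal/mol, are about the same.

B: What about the barriers at the geometry's own level?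

A: There, the barrier in electronic energy above the reactant at its lowest located minimum at B3LYP-D3(BJ)/def2-SVP in the gas phase for the acetyl member, 14.1 kcal/mol, is lower than that for the methoxymethyl member, 15.2 kcal/mol. B3LYP-D3(BJ)/def2-SVP puts the barriers too low: on the same geometries ωB97M-V/def2-TZVP gives 28.0 kcal/mol for the acetyl member and 29.0 kcal/mol for the methoxymethyl member.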